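Which bonds are new and which are gone in the step `CC(C)C[C:2](=[CH2:9])[N-:1][N+:5]#[C:7]C>>CC(C)C[C:2]1=[N:1][N:5]=[C:7](C)[CH2:9]1`, and what stands at its reacting atoms? As drawn, from left to right, this step is a 1,5-electrocyclisation of an N-vinyl nitrile imine. On the reactant side, C7 carries a methyl group, C2 carries an isobutyl group, and C9 is a methylene end with two hydrogens. The reactant is an open chain: C9 is double-bonded to C2, C2 is singly bonded to N1, N1 is singly bonded to N5, and N5 is triple-bonded to C7. N1 bears a formal negative charge and N5 a formal positive charge, and the molecule as a whole is neutral. The product is a five-membered ring with no formal charge on any atom. Its ring atoms, in order, are C2, N1, N5, C7 and C9. C7-C9 is the one new bond, and it closes the ring between the carbon bearing the methyl group and the methylene end. C2-C9 drops to a single bond. N1-C2 rises to a double bond. The triple bond C7-N5 becomes a double bond. Nothing is gone outright: no bond of the reactant breaks. Electronic energies in the gas phase are used throughout; only the level of the energy changes: the geometries are those of B3LYP-D3(BJ)/def2-SVP; reaction energies are differences between the reactant and the product, each at its lowest located minimum. This step's reaction energy is -38.3 kcal/mol at B3LYP/def2-SVP and -39.5 kcal/mol at B3LYP-D3(BJ)/def2-SVP; the shift is -1.2 kcal/mol. In this class, with 133 steps counted, the shift has its median at -1.5 kcal/mol; -2.1 kcal/mol to -0.7 kcal/mol holds eight of ten; this step, one of those counted, lies inside that span. For a further step in this class, its reaction energy at B3LYP/def2-SVP less 1.5 kcal/mol stands for the one at B3LYP-D3(BJ)/def2-SVP, usually to within 0.8 kcal/mol (how far the span above reaches from its median); the margin tells how well the one level can stand in for the other in this class, not how accurate either is. On this step: -38.3 kcal/mol less 1.5 kcal/mol gives -39.8 kcal/mol, against -39.5 kcal/mol at B3LYP-D3(BJ)/def2-SVP; 0.3 kcal/mol apart, inside the margin.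

How often such an estimate holds was counted on some computed cases of the class; for further cases it may hold less often.

This step's reaction energy is better taken from ωB97M-V/def2-TZVP, which on the same geometries gives -50.6 kcal/mol.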